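The bonds to account for in `CN(C)[C@H]1[C@H](C=O)[C@@:8]2(C)[N:1]=[CH:3][C@@H:2]1[N:9]=[N:6]2>>CN(C)[C@H]1[C@H](C=O)[C:8](C)=[N:1][CH:3]=[CH:2]1.[N:9]#[N:6]` are C8-N6 and N9-C2, and both of them break. The step drawn here, read from left to right, is a retro-Diels-Alder loss of dinitrogen from the bicyclic adduct of an azine and an alkene.

Start with the left-hand side as a chemist reads the drawing. The reactant is a cage with two bridgehead carbons, C8 and C2, tied to each other by three bridges of two atoms each. One bridge is N1 and C3, joined by a double bond, with N1 on C8 and C3 on C2. The second is N6 and N9, also joined by a double bond, with N6 on C8 and N9 on C2. The third is a pair of saturated carbons. Any two bridges, with the bridgeheads, make a six-membered ring.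

Cutting C8-N6 and N9-C2 lifts the nitrogen bridge out whole as dinitrogen, `[N:9]#[N:6]`. What remains is `C[C:8]1=[N:1][CH:3]=[CH:2][C@@H](N(C)C)[C@@H]1C=O`, one six-membered ring that holds C8, N1, C3, C2 and the two saturated carbons. No new connection between atoms appears in this step. The rest of the change lies in the bond orders as drawn. In the ring, C8-N1 rises to a double bond, C3-N1 drops to a single bond and C2-C3 rises to a double bond. Between the two departing nitrogens, N6-N9 rises to a triple bond.

Now for what the step carries at its working end. The two bridgeheads differ as drawn. C8 bears a methyl group and no hydrogen, which makes it a quaternary carbon, and that methyl group stays on C8 in the ring product. C2 bears one hydrogen, and its neighbour C3 bears one as well. N1 bears nothing beyond its two ring bonds. The saturated carbon next to C8 holds a formyl group. The saturated carbon next to C2 holds a dimethylamino group. These two carbons are bonded to each other, and each keeps its group and its hydrogen from the left-hand side to the right.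

Counted from the minimum at the reactant end of the path, the energies are electronic, at B3LYP-D3(BJ)/def2-SVP in the gas phase; how far a bond has come is measured by the share made of its change in Wiberg bond order from end to end of the path. 6.9 kcal/mol up to the saddle point, -33.3 kcal/mol from end to end of the path. The saddle point in numbers: C8-N6 1.83 Å (bond order 0.55) and N9-C2 1.81 Å (bond order 0.59). On the mean the two breaking bonds have come 38% of their way at the saddle point; the 376 steps of its class computed alike show a median of 39%, eight of ten between 36% and 42%: this step lies inside that span. These steps split at their median reaction energy, -35.3 kcal/mol: the more downhill half has its saddle points at a median of 38%, the other half at 39%: within a point of each other: in this class the two halves do not part; this step is of the less downhill half. Three classes, computed alike and ordered by their median reaction energies, each with that median and, behind it, the median of how far the bonds have come at its saddle points: this step's own class, 376 steps: -35.3 kcal/mol, 39%; 1,493 steps of the kind a 1,3-dipolar cycloaddition of a nitrile oxide to an alkene: -34.6 kcal/mol, 26%; 81 steps of the kind a 1,5-electrocyclisation of a vinyldiazo compound to a 3H-pyrazole: -4.2 kcal/mol, 41%. Eight of ten or more of the steps of this step's class keep within 3 points of its median; allow for as much on a next step of the class. At the more reliable ωB97M-V/def2-TZVP the median reaction energy for the 1,3-dipolar cycloaddition of a nitrile oxide to an alkene would be about -45 kcal/mol in place of -34.6 kcal/mol. At ωB97M-V/def2-TZVP the median reaction energy for the 1,5-electrocyclisation of a vinyldiazo compound to a 3H-pyrazole would be about -11 kcal/mol in place of -4.2 kcal/mol.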